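`N#C[C:3]#[N+:4][O-:5].C/[CH:2]=[CH:7]\CO`

Two bonds have to be made: C3-C7 forms and O5-C2 forms. They join `N#C[C:3]#[N+:4][O-:5]` to `C/[CH:2]=[CH:7]\CO`, and the product `C[C@@H:2]1[O:5][N:4]=[C:3](C#N)[C@@H:7]1CO` holds a ring of five atoms as drawn. C7-C2 drops to a single bond, and C3-N4 goes from a triple bond as drawn to a double bond as drawn. That is all the structures tell. How high is the saddle point, and in which kind of energy, counted from where? Does the answer depend on the level, or on the medium?

A convention has to be fixed before any figure means anything: what follows is electronic energy at ωB97M-V/def2-TZVP on geometries from B3LYP-D3(BJ)/def2-SVP in the gas phase wherever nothing else is named, with each barrier counted from the separated molecules. Under that convention the saddle point has a barrier in electronic energy above the separated molecules at ωB97M-V/def2-TZVP//B3LYP-D3(BJ)/def2-SVP in the gas phase that comes to 10.4 kcal/mol.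

What does the vibrational ground state do to it? Computed frequencies show that going from electronic energy to electronic energy with zero-point energy at B3LYP-D3(BJ)/def2-SVP in the gas phase moves the barrier, counted from the separated molecules, by 0.0 kcal/mol, which counts as about the same. The enthalpy of activation is the difference in heat content between the saddle point and the starting molecules, thermal energy of motion included. For this step, going from electronic energy to enthalpy at B3LYP-D3(BJ)/def2-SVP in the gas phase moves the barrier, counted from the separated molecules, by 0.4 kcal/mol, which counts as about the same. And the free energy? Here going from electronic energy to free energy (harmonic, 1 atm) at B3LYP-D3(BJ)/def2-SVP in the gas phase raises the barrier, counted from the separated molecules, by 11.1 kcal/mol. With the low modes treated after Grimme, the calculation finds a barrier in free energy (low modes after Grimme, 1 atm) above the separated molecules at ωB97M-V/def2-TZVP//B3LYP-D3(BJ)/def2-SVP in the gas phase that comes to 21.8 kcal/mol. Which standard state is meant has to be asked as well. At the other one the same treatment leaves a barrier in free energy (low modes after Grimme, 1 M) above the separated molecules at ωB97M-V/def2-TZVP//B3LYP-D3(BJ)/def2-SVP in the gas phase that comes to 19.9 kcal/mol.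

Next question: how does the figure depend on the level, with the geometries untouched? Set side by side, keeping the structures of the saddle point and of the minima on both sides as B3LYP-D3(BJ)/def2-SVP gave them, the barrier in electronic energy above the separated molecules in the gas phase is 7.5 kcal/mol at B3LYP-D3(BJ)/def2-SVP, 5.8 kcal/mol at B3LYP-D3(BJ)/6-31G(d), 10.2 kcal/mol at M06-2X/6-31G(d), 11.3 kcal/mol at ωB97X-D/6-311+G(d,p) and 10.4 kcal/mol at ωB97M-V/def2-TZVP. Against the geometry's own level, going from B3LYP-D3(BJ)/def2-SVP to B3LYP-D3(BJ)/6-31G(d)//B3LYP-D3(BJ)/def2-SVP, in electronic energy in the gas phase, lowers the barrier, counted from the separated molecules, by 1.7 kcal/mol. In turn, going from B3LYP-D3(BJ)/def2-SVP to M06-2X/6-31G(d)//B3LYP-D3(BJ)/def2-SVP, in electronic energy in the gas phase, raises the barrier, counted from the separated molecules, by 2.7 kcal/mol. Finally, going from B3LYP-D3(BJ)/def2-SVP to ωB97X-D/6-311+G(d,p)//B3LYP-D3(BJ)/def2-SVP, in electronic energy in the gas phase, raises the barrier, counted from the separated molecules, by 3.8 kcal/mol.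

What remains is the medium. For acetonitrile, going from the gas phase to a conductor-like polarizable continuum model of acetonitrile at B3LYP-D3(BJ)/def2-SVP, in electronic energy, moves the barrier, counted from the separated molecules, by 0.5 kcal/mol, which counts as about the same, and going from the gas phase to the SMD (solvation model based on density) continuum model of acetonitrile at B3LYP-D3(BJ)/def2-SVP, in electronic energy, moves the barrier, counted from the separated molecules, by 0.8 kcal/mol, which counts as about the same. For toluene, going from the gas phase to a conductor-like polarizable continuum model of toluene at B3LYP-D3(BJ)/def2-SVP, in electronic energy, moves the barrier, counted from the separated molecules, by 0.3 kcal/mol, which counts as about the same, while going from the gas phase to the SMD (solvation model based on density) continuum model of toluene at B3LYP-D3(BJ)/def2-SVP, in electronic energy, raises the barrier, counted from the separated molecules, by 1.4 kcal/mol.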